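`C[N+:6](=[CH2:2])[B-:9](F)(F)[CH2:8]/[CH:4]=[CH:1]/C`

The question is how high the barrier of the step below lies, and what the other levels of theory give on the same optimised structures.

In the reactant, N6 carries a methyl group, a double bond to the methylene carbon C2 and a bond to B9. N6 bears a formal positive charge and B9 a formal negative one. B9 also carries two fluorines and the methylene carbon C8. C8 stands on C4, C4 is joined to C1 by a double bond, and C1 carries a methyl group. C1 and C2 are the two ends of this chain. The reaction as drawn is `C[N+:6](=[CH2:2])[B-:9](F)(F)[CH2:8]/[CH:4]=[CH:1]/C>>C[N:6]([CH2:2][C@@H:1](C)[CH:4]=[CH2:8])[B:9](F)F`.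

As drawn, from left to right, this step is a transfer of the allyl group from boron to the imine carbon within the adduct of an allylborane with an imine, over a ring of six, giving an aminoborane.

Reading the two sides against each other, C1-C2 forms and C8-B9 breaks. In the same step C4-C8 rises to a double bond, while C1-C4 and N6-C2 each drop to a single bond. In the calculation, the reacting atoms at the saddle point form a ring of six atoms, a boat.

The saddle point and the minima on both sides were optimised at B3LYP-D3(BJ)/def2-SVP, and each other level is a single point on those structures. How high is the barrier on this path? What does each single point give? How far does each barrier lie from that of the geometry's own level?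

Here the level is B3LYP-D3(BJ)/def2-SVP in the gas phase, energies are told in electronic energy and a barrier is measured from the reactant at its lowest located minimum, save where something else is named.

The calculation gives an 11.5 kcal/mol barrier at B3LYP-D3(BJ)/def2-SVP in the gas phase, in electronic energy, above the reactant at its lowest located minimum. The first single point comes to a 14.6 kcal/mol barrier at B3LYP/def2-SVP//B3LYP-D3(BJ)/def2-SVP in the gas phase, in electronic energy, above the reactant at its lowest located minimum. In another basis set there stands a 14.7 kcal/mol barrier at B3LYP/6-31G(d)//B3LYP-D3(BJ)/def2-SVP in the gas phase, in electronic energy, above the reactant at its lowest located minimum. The next level yields a 14.1 kcal/mol barrier at M06-2X/6-311+G(d,p)//B3LYP-D3(BJ)/def2-SVP in the gas phase, in electronic energy, above the reactant at its lowest located minimum. The last single point brings a 10.1 kcal/mol barrier at PBE0-D3(BJ)/def2-SVP//B3LYP-D3(BJ)/def2-SVP in the gas phase, in electronic energy, above the reactant at its lowest located minimum.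

Now the other end of the path, the product `[CH2:8]=[CH:4][C@H:1](C)[CH2:2][N:6](C)[B:9](F)F`, in which N6 carries the methyl group, C2 and B9. Its optimised structure stands at a -23.4 kcal/mol reaction energy at B3LYP-D3(BJ)/def2-SVP in the gas phase, in electronic energy, between the reactant and the product, each at its lowest located minimum. The first two single points give a -22.3 kcal/mol reaction energy at B3LYP/def2-SVP//B3LYP-D3(BJ)/def2-SVP in the gas phase, in electronic energy, between the reactant and the product, each at its lowest located minimum and a -22.7 kcal/mol reaction energy at B3LYP/6-31G(d)//B3LYP-D3(BJ)/def2-SVP in the gas phase, in electronic energy, between the reactant and the product, each at its lowest located minimum. The remaining two give a -24.4 kcal/mol reaction energy at M06-2X/6-311+G(d,p)//B3LYP-D3(BJ)/def2-SVP in the gas phase, in electronic energy, between the reactant and the product, each at its lowest located minimum and a -24.7 kcal/mol reaction energy at PBE0-D3(BJ)/def2-SVP//B3LYP-D3(BJ)/def2-SVP in the gas phase, in electronic energy, between the reactant and the product, each at its lowest located minimum.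

Back to the barrier, level by level. On the dispersion term, at B3LYP-D3(BJ)/def2-SVP, in electronic energy, the D3(BJ) dispersion term lowers the barrier, counted from the reactant at its lowest located minimum, by 3.1 kcal/mol. Taking the single points in the same order, with B3LYP-D3(BJ)/def2-SVP as the reference, B3LYP/6-31G(d)//B3LYP-D3(BJ)/def2-SVP gives a barrier, counted from the reactant at its lowest located minimum, that is 3.2 kcal/mol higher, in electronic energy in the gas phase. Next, with B3LYP-D3(BJ)/def2-SVP as the reference, M06-2X/6-311+G(d,p)//B3LYP-D3(BJ)/def2-SVP gives a barrier, counted from the reactant at its lowest located minimum, that is 2.6 kcal/mol higher, in electronic energy in the gas phase. Last, with B3LYP-D3(BJ)/def2-SVP as the reference, PBE0-D3(BJ)/def2-SVP//B3LYP-D3(BJ)/def2-SVP gives a barrier, counted from the reactant at its lowest located minimum, that is 1.4 kcal/mol lower, in electronic energy in the gas phase.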